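`C[S@:7](=[O:1])[CH2:9][CH2:4]c1ccc(Br)cc1>>C[S:7][OH:1].Brc1ccc([CH:4]=[CH2:9])cc1`

`COC(OC)[CH2:4][CH2:9][S@:7](C)=[O:1]>>COC(OC)[CH:4]=[CH2:9].C[S:7][OH:1]`

The pair shown is made of two reactions of a single class: from left to right as drawn, a sulfoxide syn elimination each time.

Same in both reactions: the reacting atoms and how they are linked. S7 carries O1 and a methyl group, S7 is bonded to the methylene carbon C9, C9 is bonded to C4, and C4 carries H4. Each left-hand side is one sulfoxide molecule. Each right-hand side is two molecules: an alkene built on C4 and C9, and a small sulfur compound made of the methyl group, S7, O1 and H4. The H4-O1 bond forms. C4-C9 rises to a double bond, and S7-O1 drops to a single bond. The H4-C4 and C9-S7 bonds are lost.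

The one change from member to member is the group on C4. In the 4-bromophenyl member it is a benzene ring bonded to C4 through one ring carbon, with bromine on the ring carbon opposite. In the dimethoxymethyl member it is a single carbon bonded to C4 and bearing two methoxy groups and one hydrogen. On the left-hand side, that group sits directly on C4, an atom whose bonds change, and next to C9. On the right-hand side, it sits on C4 of the alkene, and the sulfur compound has no part of it.

A difference of 1.0 kcal/mol or less is too close to call; above that, the lower reaction energy is the more negative or less positive one; a reaction energy is, for both members, the difference between the separate, relaxed molecules of the two sides, left-hand side subtracted from right-hand side; the four reaction energies are electronic energies, computed at B3LYP-D3(BJ)/def2-SVP; the four numbers rest on the structures optimised in the gas phase.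

The reaction energies in the gas phase are 10.9 kcal/mol (the 4-bromophenyl member) and 14.9 kcal/mol (the dimethoxymethyl member): the 4-bromophenyl member is lower in reaction energy by 4.0 kcal/mol.

The 4-bromophenyl member has a reaction energy of 11.3 kcal/mol in a conductor-like polarizable continuum model of toluene, the dimethoxymethyl member one of 15.0 kcal/mol; the two differ by 3.7 kcal/mol, with the 4-bromophenyl member the lower.

Run the dimethoxymethyl member's reaction forwards and the 4-bromophenyl member's backwards, on paper: the energy of that exchange is the dimethoxymethyl member's reaction energy less the 4-bromophenyl member's.

The shifts from the gas phase to the conductor-like model of toluene are +0.4 kcal/mol (the 4-bromophenyl member) and +0.1 kcal/mol (the dimethoxymethyl member); with its sign, the difference is +4.0 kcal/mol before and +3.7 kcal/mol after the change, 0.3 kcal/mol apart.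

For this class the count runs over 74 pairs, which draw on 69 reactions: 0.5 kcal/mol is the median size of a difference's change, 0.3 kcal/mol that of a reaction energy's shift; in eight pairs out of ten the change is 0.9 kcal/mol or less; a lower member is named in the gas phase in 47 pairs; in the conductor-like model of toluene that member stays lower in 44, gives way in none, and the call is too close in 3; that count includes this pair.

In the case of one more pair from this class, estimate the difference in the conductor-like model of toluene by the one in the gas phase; eight times out of ten the two lie within 0.9 kcal/mol; the lower member stays the lower in 44 of 47 pairs that can be ranked; single reaction energies are shifted no more than differences in this class: 0.3 kcal/mol against 0.5 kcal/mol in the median; whether the continuum model is right in itself, these counts do not say.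

This pair: a change of 0.3 kcal/mol in the difference, within the 0.9 kcal/mol that covers eight pairs in ten; the ranking is the same both times: the 4-bromophenyl member lies lower in the gas phase and in the conductor-like model of toluene.

How often such an estimate holds was counted on some computed cases of the class; for further cases it may hold less often.

Oxidised sulfur needs a larger basis than def2-SVP. On the same geometries the more reliable ωB97M-V/def2-TZVP gives gas-phase reaction energies of +18.2 kcal/mol for the 4-bromophenyl member and +20.6 kcal/mol for the dimethoxymethyl member.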